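`C[N:9]=[N+:5]=[N-:3].CN(C)[CH:8]=[CH2:2]`

A methyl group sits on N9, one terminal nitrogen of the azide `C[N:9]=[N+:5]=[N-:3]`, while N3 at the other terminus carries no substituent. In the alkene `CN(C)[CH:8]=[CH2:2]`, a dimethylamino group and one hydrogen sit on C8, and C2 is an unsubstituted methylene end. The step as drawn is `C[N:9]=[N+:5]=[N-:3].CN(C)[CH:8]=[CH2:2]>>CN(C)[C@H:8]1[N:3]=[N:5][N:9](C)[CH2:2]1`. The step drawn here, read from left to right, is a 1,3-dipolar cycloaddition of an azide to an alkene. The two molecules of the left side become the one molecule `CN(C)[C@H:8]1[N:3]=[N:5][N:9](C)[CH2:2]1`, which holds a five-membered ring of three nitrogens and two carbons. Two bonds form: N9-C2 and N3-C8. No bond is lost outright. C2-C8 drops to a single bond, and N9-N5 drops to a single bond as well. The formal charges of the azide, positive on N5 and negative on N3, are gone from the product, where a double bond joins these two nitrogens. C8 is drawn there as a stereocentre of one configuration. Each reaction energy is taken between the separate, relaxed molecules of the two sides; only the level of the energy changes: the geometries are those of B3LYP-D3(BJ)/def2-SVP; the energies are electronic, in the gas phase. At M06-2X/def2-TZVP this step's reaction energy is -25.2 kcal/mol; at ωB97M-V/def2-TZVP it is -28.4 kcal/mol; the shift is -3.2 kcal/mol. Among the 636 steps counted for this class, the same change of level shifts the reaction energy by -3.4 kcal/mol in the median, by -4.0 kcal/mol to -2.8 kcal/mol in eight of ten; this step is among those counted and lies inside that span. Given a further step of the class, its reaction energy at M06-2X/def2-TZVP less 3.4 kcal/mol stands for the one at ωB97M-V/def2-TZVP, usually to within 0.6 kcal/mol (how far the span above reaches from its median); the margin is on the shift between the two levels alone, not on how accurate either level is. Worked on this step, -25.2 kcal/mol less 3.4 kcal/mol makes -28.6 kcal/mol, where ωB97M-V/def2-TZVP gives -28.4 kcal/mol, 0.2 kcal/mol away, inside the margin.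

How often such an estimate holds was counted on some computed cases of the class; for further cases it may hold less often.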